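Here is the step for today: `C/[C:3](=[CH:4]/[CH:8]=[CH:10]\[CH:6]=[CH2:5])[CH2:7]c1ccccc1>>C[C:3](/[CH:4]=[CH:8]\[CH:10]=[CH:6]/[CH3:5])=[CH:7]\c1ccccc1`. Look at the left side with me. C7 is a methylene carbon that carries a phenyl ring and H7, and it is bonded to C3. C3 carries a methyl group as well. From C3 a chain runs on through C4, C8, C10 and C6 to C5, and C5 is a bare methylene end with only hydrogens on it. Counting from C7 to C5 along this chain, you pass seven carbons.

What must change? On the right side, the former H7 sits on C5, which is now a methyl end. So H7-C5 forms and H7-C7 breaks. C7-C3, C4-C8 and C10-C6 each rise to a double bond, while C3-C4, C8-C10 and C6-C5 each drop to a single bond. The step drawn here, read from left to right, is a [1,7]-sigmatropic hydrogen shift.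

The saddle point and the minima on both sides were optimised at B3LYP-D3(BJ)/def2-SVP, and every other level you meet today is a single point on those structures. That leaves three open questions. How high is the barrier for carrying H7 along the chain? What does the whole step cost or release? And how far does each number differ from level to level?

Energies are given in electronic energy at B3LYP-D3(BJ)/def2-SVP in the gas phase, unless something else is named, and a barrier is counted from the reactant at its lowest located minimum. For the passage of H7 from C7 to C5, the optimisation level gives a 21.9 kcal/mol barrier in electronic energy above the reactant at its lowest located minimum at B3LYP-D3(BJ)/def2-SVP in the gas phase. For the whole step, the calculation finds a -0.4 kcal/mol reaction energy in electronic energy between the separate, relaxed molecules of the two sides at B3LYP-D3(BJ)/def2-SVP in the gas phase.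

What comes out for the barrier at the next level? On those geometries you get a 25.7 kcal/mol barrier in electronic energy above the reactant at its lowest located minimum at M06-2X/6-31G(d)//B3LYP-D3(BJ)/def2-SVP in the gas phase. Beside it stands a -0.2 kcal/mol reaction energy in electronic energy between the separate, relaxed molecules of the two sides at M06-2X/6-31G(d)//B3LYP-D3(BJ)/def2-SVP in the gas phase. What is the shift? Going from B3LYP-D3(BJ)/def2-SVP to M06-2X/6-31G(d)//B3LYP-D3(BJ)/def2-SVP, in electronic energy in the gas phase, raises the barrier, counted from the reactant at its lowest located minimum, by 3.8 kcal/mol.

And at the last level? On the same geometries you get a 26.4 kcal/mol barrier in electronic energy above the reactant at its lowest located minimum at M06-2X/6-311+G(d,p)//B3LYP-D3(BJ)/def2-SVP in the gas phase. With it comes a 1.1 kcal/mol reaction energy in electronic energy between the separate, relaxed molecules of the two sides at M06-2X/6-311+G(d,p)//B3LYP-D3(BJ)/def2-SVP in the gas phase. And the shift here? Going from B3LYP-D3(BJ)/def2-SVP to M06-2X/6-311+G(d,p)//B3LYP-D3(BJ)/def2-SVP, in electronic energy in the gas phase, raises the barrier, counted from the reactant at its lowest located minimum, by 4.4 kcal/mol.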